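`Clc1ccc(/[CH:7]=[S+:8]/[O-:3])cc1.Cl[C:4]#[CH:5]`

On C7 of `Clc1ccc(/[CH:7]=[S+:8]/[O-:3])cc1` sit one hydrogen atom and a benzene ring that carries a chlorine atom para to its point of attachment; as drawn, this ring stands trans to O3 across the double bond between C7 and S8. S8 bears a formal positive charge and is bonded to O3, which bears a formal negative charge, and the molecule as a whole is neutral. The partner, `Cl[C:4]#[CH:5]`, is chloroethyne: C4 bears a chlorine atom, C5 bears a hydrogen atom, and a triple bond joins these two carbons. The reacting atoms are C7, S8 and O3 of the one molecule and C4 and C5 of the other. C7 joins the chlorine-bearing carbon and O3 joins the hydrogen-bearing carbon: C7-C4 forms and O3-C5 forms in the same step, and at the transition state the reacting atoms make a ring of five atoms. C7-S8 drops to a single bond, and C4-C5 drops to a double bond. S8 stays attached to O3 as drawn, and the drawn product carries no formal charges. That product, `Clc1ccc([C@H:7]2[S:8][O:3][CH:5]=[C:4]2Cl)cc1`, contains a five-membered ring that runs through C7, S8, O3, C5 and C4 and closes back on C7. C4 keeps its chlorine atom and C5 keeps its hydrogen atom, and these two carbons are the ends of the ring's double bond. C7 keeps its hydrogen atom and the chlorinated benzene ring, bears four different groups, and is drawn with a defined configuration. This reaction's class has a card, which rests on 49 reactions of our own computing; each is, as drawn, a 1,3-dipolar cycloaddition of a sulfine (a thiocarbonyl oxide) to an alkyne, and has a path that joins its two ends; all of them are computed here along the path that bonds the substituted carbon of the alkyne to the carbon end of the dipole, and vary in the group trans to the oxygen on the thiocarbonyl S-oxide's hydrogen-bearing carbon and in the group on the triple bond. At ωB97M-V/def2-TZVP//B3LYP-D3(BJ)/def2-SVP in the gas phase, all energies are electronic; a barrier counts from the separated molecules. Eight of ten barriers of the card lie between 14.8 kcal/mol and 23.4 kcal/mol; the median is 16.8 kcal/mol. Tried on its own members, each left out in turn, the median of the others misses the calculated barrier by 2.6 kcal/mol on the mean; 53% of these estimates lie within two kcal/mol. Made without this reaction, the estimate is 16.8 kcal/mol. Calculated, the barrier is 19.7 kcal/mol. This barrier lies inside the span in which eight of ten of the card's barriers lie. The estimate missed by 2.9 kcal/mol, too low; that is about as large as the card's mean error of 2.6 kcal/mol. At the saddle point, for C7-C4 the card's middle eight tenths run from 2.29 Å to 2.43 Å, the card's estimate is 2.35 Å, the calculated length 2.29 Å; for O3-C5 the card's middle eight tenths run from 1.92 Å to 2.09 Å, the card's estimate is 2.02 Å, the calculated length 2.10 Å. Judged by how far the bond changes have come, the transition state is early.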